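In this case the forecaster could see the structures, the bonds that change, the level and the medium. What it could not see was any energy, length, bond order or charge from the calculation. The reaction as drawn is `[CH:9]#[N+:8][CH2-:4].FC[C:6]#[CH:7]>>FC[C:6]1=[CH:7][CH:9]=[N:8][CH2:4]1`. As drawn, from left to right, this step is a 1,3-dipolar cycloaddition of a nitrile ylide to an alkyne. Partner A is `[CH:9]#[N+:8][CH2-:4]`, which bears C4, N8 and C9, and partner B is `[CH:7]#[C:6]CF`, which bears C6 and C7. In partner A, N8 stands between the methylene end C4 and the terminal carbon C9. In partner B, the fluoromethyl group stands on C6, and C7 is the terminal alkyne carbon. Two bonds form, C9-C7 and C4-C6, and a ring of five atoms closes. The drawn product has one double bond between C6 and C7 and another between C9 and N8.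

The forecaster reasoned that partner A was strongly nucleophilic at C4, probably a mistaken choice of end, as a simple nitrile ylide is usually more nucleophilic at the nitrile carbon, C9. It thought that the fluoromethyl group would make C6 the electrophilic site of partner B, which is probably also mistaken, as an electron-withdrawing group usually favours the far carbon, C7. The forecaster expected C4-C6 to be the shorter forming bond at the transition state; it expected C9-C7 to stay longer because C9 would have to bend out of linearity. The forecaster expected a low barrier because partner A looked electron-rich and partner B mildly activated. It reasoned that strong exothermicity should push the transition state early, with both forming bonds still long.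

The calculation takes up these questions one at a time. It locates a saddle point with a single imaginary frequency of 370i cm-1, and the path runs in one stage.

How high is the climb to that saddle point? The level is ωB97M-V/def2-TZVP//B3LYP-D3(BJ)/def2-SVP in the gas phase and the energies are given in electronic energy, unless something else is named; a barrier is counted from the complex of the two partners. In the decomposition of the transition state, the 8.9 kcal/mol of electronic energy to distort partner A, the 5.9 kcal/mol of electronic energy to distort partner B and the electronic interaction energy of -10.7 kcal/mol between them add up to the barrier of 4.1 kcal/mol in electronic energy above the separated molecules at B3LYP-D3(BJ)/def2-SVP in the gas phase. For the step itself, the calculation arrives at a barrier of 8.8 kcal/mol in electronic energy above the complex of the two partners at ωB97M-V/def2-TZVP//B3LYP-D3(BJ)/def2-SVP in the gas phase. The blind forecast of 8.0 kcal/mol for the barrier in electronic energy above the complex of the two partners at ωB97M-V/def2-TZVP//B3LYP-D3(BJ)/def2-SVP in the gas phase lies 0.8 kcal/mol under the calculated value and counts as a hit. The step as a whole comes out with a -95.1 kcal/mol reaction energy in electronic energy between the minima at the two ends of the path at ωB97M-V/def2-TZVP//B3LYP-D3(BJ)/def2-SVP in the gas phase.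

The geometry of the saddle point is the next matter. The optimised structure has C9-C7 at 2.39 Å at the transition state. The forecast of 2.55 Å for C9-C7 is 0.16 Å longer than the calculated value. The other forming bond appears as C4-C6 at 2.57 Å. The forecast of 2.25 Å for C4-C6 is 0.32 Å shorter than the calculated value. Side by side, C9-C7 at the transition state, 2.39 Å, is shorter than C4-C6, 2.57 Å. The forecast that C4-C6 would be the shorter forming bond does not hold. The path closes with C9-C7 at 1.47 Å at the product end of the path and C4-C6 at 1.51 Å.

What remains is the electronic side of the saddle point and the look of the transition state. By bond order is meant the Wiberg bond order in the IAO basis, by charge the IAO charge, at B3LYP-D3(BJ)/def2-SVP. Between the frontier orbitals of the two partners, the gap from the HOMO of partner A to the LUMO of partner B at B3LYP-D3(BJ)/def2-SVP, 5.9 eV, is smaller than the gap from the HOMO of partner B to the LUMO of partner A at B3LYP-D3(BJ)/def2-SVP, 7.3 eV. On the movement of charge, partner A has given up 0.11 e of charge at the transition state, and partner B has taken up 0.11 e of charge at the transition state. The two forming bonds carry a bond order of 0.23 for C9-C7 at the transition state and a bond order of 0.18 for C4-C6. One bond within each partner is also in play, with a bond order of 2.63 for C7-C6 and a bond order of 1.48 for N8-C4. Measured against the whole path, C9-C7 stands at 20% of its change in bond order, and C4-C6 stands at 17% of its change in bond order. On average the two forming bonds stand at 19% of their change in bond order, and the structure has a synchronicity of 0.93 at the transition state. C9-C7 and C4-C6 are about equally far along at the transition state. The blind forecast that the transition state would be early holds: this is an early transition state.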